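The reactant `C/[N:5]=[C:7](\C)C[C:9]([NH2:6])=O` is an open chain. The imine nitrogen N5 carries a methyl group, and the imine carbon C7 carries a second methyl group and a methylene group. That methylene links C7 to the carbonyl carbon C9, which bears the oxygen and the amino nitrogen N6. The product `C[N:5]([NH2:6])[C:7]1(C)C[C:9]1=O` holds a ring of three carbons, made up of C7, the methylene carbon and C9, with the carbonyl oxygen still on C9.

Which bonds must change? C9-C7 forms and closes the small ring. N6-N5 forms as a new bond between the two nitrogens. C9-N6 breaks, so the amino group leaves the carbonyl carbon and ends up on N5. The four reacting atoms N5, C7, C9 and N6 make a ring of four at the transition state.

What would one expect from the structures alone? The forecaster reasoned that the amino group is a poor leaving group and that C7 is a poor nucleophile toward the carbonyl carbon. It reasoned that the product trades a strong bond for a weak one while a small ring is made, so the barrier should be large. The forecaster expected the lone pair on N5 to reach N6 while the amide bond would only start to lengthen. Ring closure was expected to come once the nitrogen had crossed, so the passage should read as two stages through one transition state. The forecaster thought that a product so high in energy should give a late transition state.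

Two conventions are needed for what the calculation gives. On the energies, the level is B3LYP-D3(BJ)/def2-SVP in the gas phase and the energies are given in electronic energy, unless something else is named; a barrier is counted from the minimum at the reactant end of the path. On the bonds, by bond order is meant the Wiberg bond order in the IAO basis.

Where do the four atoms stand near the start of the stretch? The two contacts that are to become bonds and the amide bond are the things to look at: at 3% of the stretch of the path in which the bonds change the electronic energy at B3LYP-D3(BJ)/def2-SVP in the gas phase is 42.7 kcal/mol above the minimum at the reactant end of the path, with C9-C7 at 2.22 Å (bond order 0.04), N6-N5 at 2.36 Å (0.02), C9-N6 at 1.43 Å (1.06).

How high is the top? The calculation gives a barrier of 111.3 kcal/mol in electronic energy above the minimum at the reactant end of the path at B3LYP-D3(BJ)/def2-SVP in the gas phase. Beside it stands a barrier of 111.2 kcal/mol in electronic energy above the minimum at the reactant end of the path at ωB97M-V/def2-TZVP//B3LYP-D3(BJ)/def2-SVP in the gas phase. On the height, the blind forecast of 60.0 kcal/mol for the barrier in electronic energy above the minimum at the reactant end of the path at B3LYP-D3(BJ)/def2-SVP in the gas phase came out 51.3 kcal/mol too low.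

Where on the path is that top? The calculation places it plainly: the transition state lies at 51% of the stretch of the path in which the bonds change. On the position, the blind forecast that the transition state would be late does not hold: judged by how far the bond changes have come, the transition state is central.

How do the bonds compare at that top? For the ring closure against the amide bond, at the transition state, C9-C7 is further along than C9-N6. For the two bonds at the amino nitrogen, at the transition state, C9-N6 is less advanced than N6-N5.

What does the molecule look like beyond the top? The same three distances are worth reading again on the product side: at 74% of the stretch of the path in which the bonds change the electronic energy at B3LYP-D3(BJ)/def2-SVP in the gas phase is 96.3 kcal/mol above the minimum at the reactant end of the path, with C9-C7 at 1.55 Å (bond order 0.83), N6-N5 at 1.45 Å (0.99), C9-N6 at 1.78 Å (0.46). The forecast that ring closure would wait until the nitrogen had crossed does not hold: C9-C7 is largely formed while C9-N6 is only partly broken.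

Do the nitrogen bonds change one after the other along the whole path? On the sequence, the blind forecast that N6-N5 would change before C9-N6 along the path has the numbers leaning its way: they put N6-N5 ahead, though not by enough on every measure for a firm call.

Does the path divide into parts? On its shape, the forecast that the path would run in two stages does not hold: the path runs in one stage.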